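The forecaster thought first of a double hydrogen transfer between two small unsaturated molecules. The reactants are `C=CC` and `C#CC(C)O`, and the products are `C#CC` and `C=CC(C)O`. With labels the step reads `C[CH:8]=[CH2:3].CC(O)[C:6]#[CH:1]>>C[C:8]#[CH:3].CC(O)[CH:6]=[CH2:1]`.

Which bonds change? C8-H8 breaks and C3-H3 breaks on the propene side. C6-H8 forms and C1-H3 forms on the side of the alkynol. The reacting atoms form a ring of six atoms at the saddle point.

Where would the saddle point lie between the two sides? The forecaster reasoned that an alkene becomes an alkyne while an alkyne becomes an alkene. It reasoned that each partner carries one alkyl-type substituent, so that the two sides should lie close in energy. A central transition state was therefore expected.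

How high should the barrier be? The forecaster argued that vinylic bonds to hydrogen are strong. It reasoned that the propene unit would have to take on a bent geometry resembling an alkyne, and that the triple bond of the other partner would have to bend as well. The forecaster judged the acceptor triple bond to be reactive, but it thought that the tightly bound donor hydrogens would outweigh this. The barrier was expected to lie above that of related transfers from a saturated donor.

How long should the two breaking bonds be? The forecaster assumed lengths typical of a hydrogen shared between two carbons. It reasoned that C8 bears the methyl group while C3 is terminal, so that C8-H8 should be slightly the longer of the two.

The RGD1 data set gives the saddle point and the energies: electronic energies at B3LYP-D3/TZVP in the gas phase, each side as the set optimised it, each molecule on its own. Ours, on the set's geometries, are the bond orders (Wiberg, IAO basis) and the IAO charges, at B3LYP-D3(BJ)/def2-SVP. The set assigned the saddle point to this reaction with a trained classifier, and it reports no path followed from it at a DFT level.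

What do the four bonds to hydrogen look like at the saddle point? On the alkynol side the optimised structure has C6-H8 at 1.35 Å at the transition state and C1-H3 at 1.38 Å. On the propene side it has C8-H8 at 1.37 Å. The forecast of 1.39 Å for C8-H8 came out 0.02 Å too long, which counts as a hit. The other breaking bond is found as C3-H3 at 1.35 Å. For this terminal bond, the forecast of 1.37 Å for C3-H3 came out 0.02 Å too long, which counts as a hit.

How far has each bond come? Among the breaking bonds, C8-H8 stands at 52% of its change in bond order, and C3-H3 stands at 49% of its change in bond order. Among the forming bonds, C6-H8 stands at 50% of its change in bond order, and C1-H3 stands at 47% of its change in bond order. On average the four forming and breaking bonds stand at 50% of their change in bond order. The two carbon-carbon bonds of the ring appear as C8-C3 with a bond order of 2.27 and C6-C1 with a bond order of 2.28. The blind forecast that the transition state would be central holds: this is a central transition state.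

What are the energies? The two sides are separated by a -3.6 kcal/mol reaction energy. At this level that is somewhat more downhill than the forecaster's guess that the two sides would lie close in energy. The way back has a 55.0 kcal/mol reverse barrier above the separate products. In the forward direction the calculation finds a 51.5 kcal/mol barrier above the separate reactants. On this height, the blind forecast of 62.0 kcal/mol for the barrier came out 10.5 kcal/mol too high.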